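`CCC[C:7]1=[C:1](C(F)(F)F)[C@H:2]2CC[C@@H:8]1[C:3]2=[O:6]>>CCC[C:7]1=[CH:8]CC[CH:2]=[C:1]1C(F)(F)F.[C-:3]#[O+:6]`

`COC(=O)O[C:7]1=[C:1](C(F)(F)F)[C@H:2]2CC[C@@H:8]1[C:3]2=[O:6]>>COC(=O)O[C:7]1=[CH:8]CC[CH:2]=[C:1]1C(F)(F)F.[C-:3]#[O+:6]`

Each of the two reactions drawn here, read from left to right, is a cheletropic loss of carbon monoxide from a cyclic ketone to a diene.

The skeleton is the same in the propyl member and the methoxycarbonyloxy member. Each starts from a six-membered carbon ring made of C1, C2, C8, C7 and two methylene groups, with a ketone carbon, C3, bridging across that ring from C2 to C8. O6 is the carbonyl oxygen on C3. C2 and C8 are the bridgehead carbons, each with one hydrogen. The ring holds one double bond, C1-C7, and C1 carries a trifluoromethyl group in both members.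

The bond changes are also shared. C2-C3 and C8-C3 break, and the bridge leaves as carbon monoxide, made of C3 and O6, with C3-O6 rising from a double to a triple bond. No bond forms between atoms that started apart. In the ring left behind, C1-C7 drops to a single bond, while C2-C1 and C7-C8 each rise to a double bond. The products are carbon monoxide and a six-membered ring with two double bonds, joined through C1-C7, with the two methylene groups untouched.

The one change is the group on C7. In the propyl member it is a straight three-carbon chain, joined through carbon. In the methoxycarbonyloxy member it is joined through an oxygen atom, which leads on to a carbonyl carbon bearing a methoxy group. C7 belongs to neither breaking bond, but its double bond moves from C1 to C8, and it stands directly next to C8, an atom that loses its bond to C3. The group stays on C7 in the diene.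

The zero of both barriers is the reactant at its lowest located minimum; a gap is called only where it is larger than 1.0 kcal/mol; every barrier below is an electronic energy at B3LYP-D3(BJ)/def2-SVP; each structure is the one optimised in the gas phase, with the solvent model added by a single-point calculation.

The barriers in the gas phase are 35.7 kcal/mol for the propyl member and 35.4 kcal/mol for the methoxycarbonyloxy member: the two lie 0.3 kcal/mol apart, too close to call.

In a conductor-like polarizable continuum model of acetonitrile the barrier is 37.5 kcal/mol for the propyl member and 36.2 kcal/mol for the methoxycarbonyloxy member; the methoxycarbonyloxy member's is the lower by 1.3 kcal/mol.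

Going from the gas phase to the conductor-like model of acetonitrile, the barrier of the propyl member moves by +1.8 kcal/mol, that of the methoxycarbonyloxy member by +0.8 kcal/mol; the gap between the two, counted as the methoxycarbonyloxy member's barrier less the propyl member's, changes from -0.3 kcal/mol to -1.3 kcal/mol, by 1.0 kcal/mol.

For the 320 pairs counted in this class, which 264 reactions make up, barriers move by 2.0 kcal/mol in the median, gaps by 0.3 kcal/mol, each taken without its sign; in eight of ten pairs the gap moves by 0.6 kcal/mol at most; where the gap is called in the gas phase, in 131 pairs, the order holds in the conductor-like model of acetonitrile in 116, turns in none and is too close to call in 15; this pair is among those counted.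

Should a further pair of this class come up, the gap in the gas phase stands for the gap in the conductor-like model of acetonitrile, give or take 0.6 kcal/mol in eight cases of ten; against a gap's 0.3 kcal/mol, a barrier's own median move is 2.0 kcal/mol: twice as much or more; none of these numbers says how accurate the continuum model is.

Worked on this pair: a move of 1.0 kcal/mol, beyond the allowance of 0.6 kcal/mol; the order of the two is too close to call in the gas phase and called in the conductor-like model of acetonitrile, with the methoxycarbonyloxy member the lower.

How often such an estimate holds was counted on some computed cases of the class; for further cases it may hold less often.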